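Which bonds change when this diazo ketone meets this thioketone, and what ring comes out?

Take the groups at the reacting atoms in the drawing `CC(=O)[CH:9]=[N+:6]=[N-:4].CC[C:5](C)=[S:3]>>CC[C@@:5]1(C)[N:4]=[N:6][C@@H:9](C(C)=O)[S:3]1`: C9 carries an acetyl group and one hydrogen, while C5 carries an ethyl group and a methyl group. As drawn, from left to right, this step is a 1,3-dipolar cycloaddition of a diazo compound to a thiocarbonyl group.

On the left, `CC(=O)[CH:9]=[N+:6]=[N-:4]` is a diazo ketone: C9 is bonded to N6 and N6 to N4, with a positive formal charge on N6 and a negative one on N4. Beside it, `CC[C:5](C)=[S:3]` is a thioketone whose sulfur, S3, is doubly bonded to C5 and bears nothing else. On the right stands one molecule, `CC[C@@:5]1(C)[N:4]=[N:6][C@@H:9](C(C)=O)[S:3]1`, a five-membered ring of S3, C9, N6, N4 and C5 that carries no formal charges. Two bonds are new on this side: C9-S3 forms between the diazo carbon and the sulfur, and N4-C5 forms between the end nitrogen and the thiocarbonyl carbon. C9-N6 drops to a single bond. S3-C5 drops to a single bond as well. In the product, C5 holds four different substituents, namely ethyl, methyl, N4 and S3. C9 also holds four different ones, namely hydrogen, acetyl, N6 and S3, and the drawing fixes the configuration at both carbons.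

Reaction energies are differences between the separate, relaxed molecules of the two sides; the geometries come from B3LYP-D3(BJ)/def2-SVP and stay the same at both levels; all energies are electronic energies in the gas phase. From M06-2X/def2-TZVP to ωB97M-V/def2-TZVP this step's reaction energy goes from -23.0 kcal/mol to -26.3 kcal/mol, a shift of -3.3 kcal/mol. Within the class, over 71 counted steps, shifts run from -4.0 kcal/mol to -2.6 kcal/mol in eight cases of ten, with a median of -3.3 kcal/mol; among those counted, this step lies inside that span. As to a further step of the class, take 3.3 kcal/mol off the value at M06-2X/def2-TZVP, and the result estimates its reaction energy at ωB97M-V/def2-TZVP, allowing 0.7 kcal/mol, as far as that span reaches from the median; the margin is on the shift between the two levels alone, not on how accurate either level is. On this step -23.0 kcal/mol less 3.3 kcal/mol gives -26.3 kcal/mol, which is the value computed at ωB97M-V/def2-TZVP to the tenth.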